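At the reactant end of the path every bond stands as drawn on the left of this reaction: `Cl[C:5]#[N+:8][N-:7]c1ccccc1.[CH2:9]=[O:1]>>Cl[C:5]1=[N:8][N:7](c2ccccc2)[CH2:9][O:1]1`. The left side holds two molecules. In the nitrile imine, C5 carries a chlorine atom and is drawn with a triple bond to N8. N8 bears a formal positive charge and is joined to N7, which bears a formal negative charge and carries the phenyl ring. The other partner is formaldehyde, with a double bond between C9 and O1. The step drawn here, read from left to right, is a 1,3-dipolar cycloaddition of a nitrile imine to a carbonyl group.

Reading across to the right side, two bonds form: C5-O1 and N7-C9. The drawn product is a ring of five atoms, C5, N8, N7, C9 and O1, with the chlorine atom still on C5 and the phenyl ring still on N7. The ring closes by joining the two ends of the nitrile imine, C5 and N7, to the two atoms of the carbonyl group. O1-C9 drops to a single bond. C5-N8 is drawn triple on the left and double on the right. C9 becomes a methylene group between N7 and O1.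

Energies and bond orders now enter. The level is B3LYP-D3(BJ)/def2-SVP in the gas phase and the energies are given in electronic energy, unless something else is named; a barrier is counted from the complex of the two partners. Charges are IAO charges and bond orders are Wiberg bond orders in the IAO basis. How far apart do C5 and O1, and N7 and C9, stand on the climb? In the calculation, at 24% of the stretch of the path in which the bonds change the electronic energy at B3LYP-D3(BJ)/def2-SVP in the gas phase is 4.1 kcal/mol above the complex of the two partners, with C5-O1 at 2.39 Å (bond order 0.09), N7-C9 at 2.36 Å (0.16).

The next thing to locate is the saddle point of the path. Where does the transition state lie? In the calculation, the transition state lies at 44% of the stretch of the path in which the bonds change.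

How high is that transition state? The climb comes out as a 5.3 kcal/mol barrier in electronic energy above the complex of the two partners at B3LYP-D3(BJ)/def2-SVP in the gas phase. Beside it stands a 6.4 kcal/mol barrier in electronic energy above the complex of the two partners at ωB97M-V/def2-TZVP//B3LYP-D3(BJ)/def2-SVP in the gas phase.

How far have the bond changes come at the transition state? Judged by how far the bond changes have come at the transition state, 23% on average (under 40% early, over 60% late), the transition state is early; the per cent of the stretch says where it lies on the way, which is another measure. The path runs in one stage.

Past the saddle point the eye goes back to the same two pairs of atoms, C5 with O1 and N7 with C9, which make up the new bonds of the ring. What are their lengths and bond orders on the other side of the transition state? The calculation finds that at 98% of the stretch of the path in which the bonds change the electronic energy at B3LYP-D3(BJ)/def2-SVP in the gas phase is 38.6 kcal/mol below the complex of the two partners, with C5-O1 at 1.43 Å (bond order 0.97), N7-C9 at 1.59 Å (0.91).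

The point at 98% of that stretch is not the path's end: its energy stands 14.5 kcal/mol above the minimum at the product end of the path. The step carries a reaction energy in electronic energy between the minima at the two ends of the path at B3LYP-D3(BJ)/def2-SVP in the gas phase that comes to -53.1 kcal/mol.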